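`[c:6]1(ccc(c[cH:5]1)-c1c(c(=O)c2c(F)cc(F)cc2[nH]1)C)[N:8]1[CH2:10][CH2:1][C:4]([F:3])([F:2])[CH2:7][CH2:9]1`

Two groups sit on this ring. At one end, fluorines F2 and F3 share carbon C4. At the other end, the ring nitrogen N8 carries a benzene ring through the bond C6-N8, and this ring holds the aromatic carbon C5 beside C6. Opposite C6 on that benzene ring lies a quinolone core with a methyl group, a ring carbonyl, a ring nitrogen bearing hydrogen and a pair of fluorines of its own. Here is the whole molecule: `[c:6]1(ccc(c[cH:5]1)-c1c(c(=O)c2c(F)cc(F)cc2[nH]1)C)[N:8]1[CH2:10][CH2:1][C:4]([F:3])([F:2])[CH2:7][CH2:9]1`.

The moving part is the ring C9-C7-C4-C1-C10-N8. Carbons C9 and C10 flank the nitrogen, carbons C7 and C1 flank C4, and C4 faces N8 across the ring. The motion is a piperidine ring moving out of its chair. The quinolone core rides along at the end of the benzene ring.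

The drawing leaves several things open. Which fluorine is axial in the chair, and which is equatorial? Does N8 stay pyramidal or go flat as the ring moves? Does the ring pucker grow on the way? How far does the benzene ring tilt about C6-N8 at the top of the barrier? What does the step cost, and where does it end?

A neural network potential named OrbMol v2 yielded both energies and geometries. The walk has a start, a top and an end. From the chair the ring passes to a boat-like form.

Begin at the end of the ring that faces away from the benzene ring. In the chair, F2 on C4 is axial and F3 on C4 is equatorial.

Now walk along the ring to its other end. The angle sum at N8 is about 350° in the chair, 356° at the top of the barrier and about 360° in the boat-like form.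

Step back and take in all of the ring atoms together. The total pucker of the ring goes from 0.56 Å in the chair to 0.56 Å at the top of the barrier and to 0.74 Å in the boat-like form.

One reading remains, on the aromatic side. The tilt about C6-N8, counted from flat, measures about 10° at the top of the barrier. The potential approximates ωB97M-V in def2-TZVPD.

Now the energies. The measure is gas-phase electronic energy, from the starting minimum. The ring makes a climb of 10.1 kcal/mol to the saddle point. The path began from a single starting conformer. The step ends 4.6 kcal/mol above its start. From that end, the ring faces 5.5 kcal/mol for the reverse step.

Keep one note with the drawing in your file. A chair with an axial group need not be the lower of the ring's two chairs. That note closes the walk along this path. Other ways out of this chair, and the other chair, were not computed.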